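Trust only what is drawn: `Brc1ccc(-c2cc[n:9]cc2)cc1.[CH2:3]1[O:7][O:6]1>>Brc1ccc(-c2cc[n+:9]([O-:7])cc2)cc1.[CH2:3]=[O:6]`. What sits on the reacting atoms? N9 is the nitrogen of a pyridine ring, and its two ring neighbours are carbons that bear hydrogen alone. The bromophenyl group stands on the ring carbon across from N9. O7 and O6 share a bond, and each is also bonded to C3, a methylene carbon, so these three atoms close a ring.

The step drawn here, read from left to right, is an oxidation of a pyridine at nitrogen to its N-oxide by a dioxirane.

Which oxygen moves? The labels say O7: it ends on N9, and O6 stays on C3. N9-O7 forms, while O7-O6 and O7-C3 break. O6-C3 rises to a double bond.

The forecaster reasoned that the lone pair on N9 should attack O7 along the axis of O7-O6. It reasoned that the nitrogen should be nucleophilic and the peroxide electrophilic, so the step should be concerted. It pictured one smooth stage through a single transition state with no intermediate. The forecaster judged that a dioxirane with nothing on its carbon should react fast, so the barrier should be low. It reasoned that a strong nucleophile and a weak peroxide bond should bring the transition state early. The forecaster expected O7-O6 to respond ahead of N9-O7, since density pushed from the nitrogen into the antibonding orbital of the peroxide bond should weaken it before the new bond has much character.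

Now to the calculation. Unless the sentence names something else, read every energy as electronic energy at B3LYP-D3(BJ)/def2-SVP in the gas phase and every barrier as measured from the complex of the two partners. By bond order is meant the Wiberg bond order in the IAO basis.

Where do N9-O7, O7-O6 and O7-C3 stand near the opening of the path? At 4% of the stretch of the path in which the bonds change, the electronic energy at B3LYP-D3(BJ)/def2-SVP in the gas phase is 9.0 kcal/mol above the complex of the two partners, with N9-O7 at 2.19 Å (bond order 0.10), O7-O6 at 1.57 Å (0.86), O7-C3 at 1.37 Å (0.96).

Where does the transition state lie? The transition state comes at 44% of the stretch of the path in which the bonds change.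

How high is that saddle point for the attack of N9 on O7? The calculation gives a barrier of 25.4 kcal/mol in electronic energy above the complex of the two partners at ωB97M-V/def2-TZVP//B3LYP-D3(BJ)/def2-SVP in the gas phase. Beside it stands a barrier of 16.6 kcal/mol in electronic energy above the complex of the two partners at B3LYP-D3(BJ)/def2-SVP in the gas phase. On the height, the blind forecast of 12.0 kcal/mol for the barrier in electronic energy above the complex of the two partners at B3LYP-D3(BJ)/def2-SVP in the gas phase turned out 4.6 kcal/mol too low.

As for the position of the saddle point, the blind forecast that the transition state would be early holds: judged by how far the bond changes have come at the transition state, 37% on average (under 40% early, over 60% late), the transition state is early; the per cent of the stretch says where it lies on the way, which is another measure. The blind forecast that the path would run in one stage holds: the path has a single stage.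

Do O7-O6 and O7-C3 change together or one after the other? Along the path O7-O6 changes before O7-C3. Turning to the pair O7-O6 and N9-O7, the blind forecast that O7-O6 would change before N9-O7 along the path stays open: the calculation does not settle it.

And past the saddle point, what is left of O7-O6 and O7-C3? At 77% of the stretch of the path in which the bonds change, the electronic energy at B3LYP-D3(BJ)/def2-SVP in the gas phase is 7.3 kcal/mol below the complex of the two partners, with N9-O7 at 1.40 Å (bond order 1.07), O7-O6 at 2.27 Å (0.10), O7-C3 at 1.73 Å (0.41).

The point at 77% of that stretch is not the path's end: its energy stands 29.7 kcal/mol above the minimum at the product end of the path. The step carries a reaction energy of -37.0 kcal/mol in electronic energy between the minima at the two ends of the path at B3LYP-D3(BJ)/def2-SVP in the gas phase. On the same geometries the more reliable ωB97M-V/def2-TZVP gives this step a reaction energy of -29.8 kcal/mol.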